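The question: for the step `C[C:9](=O)[C@@:5]1(C)[CH:3]=[CH:8][C:4](c2ccc(C#N)cc2)=[CH:6]1>>C[C:9](=O)[C@@H:3]1[C:5](C)=[CH:6][C:4](c2ccc(C#N)cc2)=[CH:8]1`, what does "the barrier" mean, and which numbers can be quoted for one and the same saddle point?

C9-C3 has to form and C9-C5 has to break. In the reactant C9, the carbonyl carbon of the acetyl group, is bonded to C5, which also carries a methyl group. The five-membered ring runs C5, C3, C8, C4, C6, and C4 bears the aryl ring with the cyano group. In the product C3 carries the acetyl group and a hydrogen, and C5 keeps the methyl group. C5-C6 rises to a double bond and C8-C4 rises to a double bond, while C3-C8 drops to a single bond and C4-C6 drops to a single bond.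

As drawn, from left to right, this step is a [1,5]-sigmatropic shift of an acyl group around a cyclopentadiene ring.

How high is the climb from the reactant to the saddle point? What becomes of that height when one kind of energy replaces another, and when one level replaces another? Where does the step end?

Any answer needs its convention. The level is ωB97M-V/def2-TZVP//B3LYP-D3(BJ)/def2-SVP in the gas phase and the energies are given in electronic energy, unless something else is named; a barrier is counted from the reactant at its lowest located minimum. The calculation gives the step a barrier in electronic energy above the reactant at its lowest located minimum at ωB97M-V/def2-TZVP//B3LYP-D3(BJ)/def2-SVP in the gas phase that comes to 28.6 kcal/mol.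

That bare electronic energy is the bottom rung of a ladder of kinds of energy. The next rung carries a barrier in electronic energy with zero-point energy above the reactant at its lowest located minimum at ωB97M-V/def2-TZVP//B3LYP-D3(BJ)/def2-SVP in the gas phase that comes to 27.2 kcal/mol. The rung after it carries a barrier in enthalpy above the reactant at its lowest located minimum at ωB97M-V/def2-TZVP//B3LYP-D3(BJ)/def2-SVP in the gas phase that comes to 27.1 kcal/mol.

The free energy of activation is the difference in Gibbs free energy between the saddle point and the reactant, the quantity that enters the rate constant of the step.

The harmonic treatment assigns the step a barrier in free energy (harmonic, 1 atm) above the reactant at its lowest located minimum at ωB97M-V/def2-TZVP//B3LYP-D3(BJ)/def2-SVP in the gas phase that comes to 27.5 kcal/mol. Treating the low modes in another way yields a barrier in free energy (low modes after Grimme, 1 atm) above the reactant at its lowest located minimum at ωB97M-V/def2-TZVP//B3LYP-D3(BJ)/def2-SVP in the gas phase that comes to 27.2 kcal/mol. The standard state is the remaining choice, and the harmonic treatment then yields a barrier in free energy (harmonic, 1 M) above the reactant at its lowest located minimum at ωB97M-V/def2-TZVP//B3LYP-D3(BJ)/def2-SVP in the gas phase that comes to 27.5 kcal/mol. The same choice, applied to the other treatment of the low modes, yields a barrier in free energy (low modes after Grimme, 1 M) above the reactant at its lowest located minimum at ωB97M-V/def2-TZVP//B3LYP-D3(BJ)/def2-SVP in the gas phase that comes to 27.2 kcal/mol.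

Now the geometries stay fixed and the level is exchanged. On the geometries optimised at B3LYP-D3(BJ)/def2-SVP, the saddle point's and those of the minima on both sides, the barrier in electronic energy above the reactant at its lowest located minimum in the gas phase comes to 25.7 kcal/mol at B3LYP-D3(BJ)/def2-SVP, 25.7 kcal/mol at B3LYP-D3(BJ)/def2-TZVP, 27.3 kcal/mol at M06-2X/6-31G(d), 26.9 kcal/mol at M06-2X/def2-TZVP and 28.6 kcal/mol at ωB97M-V/def2-TZVP. Each of these levels can be set against the one that made the geometries. Keeping the functional of the geometries, in electronic energy in the gas phase, the change from B3LYP-D3(BJ)/def2-SVP to B3LYP-D3(BJ)/def2-TZVP//B3LYP-D3(BJ)/def2-SVP moves the barrier, counted from the reactant at its lowest located minimum, by 0.0 kcal/mol, which counts as about the same. Another functional enters next, and in electronic energy in the gas phase, the change from B3LYP-D3(BJ)/def2-SVP to M06-2X/6-31G(d)//B3LYP-D3(BJ)/def2-SVP raises the barrier, counted from the reactant at its lowest located minimum, by 1.6 kcal/mol. With the other basis set on that functional, in electronic energy in the gas phase, the change from B3LYP-D3(BJ)/def2-SVP to M06-2X/def2-TZVP//B3LYP-D3(BJ)/def2-SVP raises the barrier, counted from the reactant at its lowest located minimum, by 1.2 kcal/mol.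

The step leads to the product `CC(=O)[C@H]1C=C(c2ccc(C#N)cc2)C=C1C`. The path has a reaction energy in electronic energy between the minima at the two ends of the path at B3LYP-D3(BJ)/def2-SVP in the gas phase that comes to -3.2 kcal/mol. The step has a reaction energy in electronic energy between the minima at the two ends of the path at ωB97M-V/def2-TZVP//B3LYP-D3(BJ)/def2-SVP in the gas phase that comes to -2.1 kcal/mol.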